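`CC(=O)[CH:3]=[N+:4]=[N-:5].C[C:8](C)=[N:1]C(F)(F)F`

The acetyl group sits on C3, which also carries a hydrogen; two methyl groups sit on C8; the trifluoromethyl group sits on N1. These are the groups at the reacting atoms of `CC(=O)[CH:3]=[N+:4]=[N-:5].C[C:8](C)=[N:1]C(F)(F)F>>CC(=O)[C@@H:3]1[N:4]=[N:5][N:1](C(F)(F)F)[C:8]1(C)C`.

As drawn, from left to right, this step is a 1,3-dipolar cycloaddition of a diazo compound to an imine.

What is each molecule? The partner with the acetyl group is the diazo compound. Its C3 is joined by a double bond to N4, which bears a formal positive charge, and N5 at the end of the chain bears a formal negative charge. The carbonyl carbon of the acetyl group is bonded directly to C3. The other partner is the imine. Its C8 is joined by a double bond to N1 and carries its two methyl groups and no hydrogen, while N1 is bonded directly to the carbon of the trifluoromethyl group.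

Which atoms of the two molecules become bonded? C3 of the diazo compound meets C8 of the imine, and N5 meets N1. C3-C8 forms and N5-N1 forms: two bonds form, and no bond breaks.

What becomes of the multiple bonds as drawn? C3-N4 drops to a single bond, and C8-N1 drops to a single bond. N4-N5 is drawn as a double bond on both sides of the arrow, and the drawn product carries no formal charges.

What is new in the product? It has a five-membered ring of two carbon atoms and three nitrogen atoms. In that ring C3 bears the acetyl group and its hydrogen, C8 bears the two methyl groups, and N1 bears the trifluoromethyl group.

Gas phase, electronic energies, barriers from the separated molecules; the geometries come from B3LYP-D3(BJ)/def2-SVP. At B3LYP/def2-SVP this step's barrier is 27.3 kcal/mol, at B3LYP-D3(BJ)/def2-SVP 17.8 kcal/mol: a move by -9.5 kcal/mol. Eight of ten of the 46 steps of its class computed alike show a move between -10.2 kcal/mol and -6.5 kcal/mol, with a median of -8.5 kcal/mol: this step lies inside that span. What to allow for on a next step of this class computed alike: 2.0 kcal/mol around the barrier at B3LYP/def2-SVP with the class's median added, as in eight of ten or more of these steps. This step's own sum, 18.8 kcal/mol, misses its barrier at B3LYP-D3(BJ)/def2-SVP by 1.0 kcal/mol: within the allowance; with nothing added the two barriers lie 9.5 kcal/mol apart; this step is itself among the 46 steps counted.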